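`O=c1o[cH:1][cH:5][cH:4][cH:8]1.C[C:2](c1ccc(F)cc1)=[CH2:7]`

Notes to self on this step, groups first. In the pyrone, C8 is bonded to the lactone carbonyl carbon and C1 to the ring oxygen, and C5 and C4 link those two across the other side of the six-membered ring; all four of these carbons carry one hydrogen. In the alkene, C2 bears a methyl group and a para-fluorophenyl group, and its partner C7 is a terminal methylene end.

The reaction as drawn: `O=c1o[cH:1][cH:5][cH:4][cH:8]1.C[C:2](c1ccc(F)cc1)=[CH2:7]>>C[C@@:2]1(c2ccc(F)cc2)[C@H:8]2C(=O)O[C@H:1]([CH:5]=[CH:4]2)[CH2:7]1`.

Read the product against the two reactants. The substituted alkene carbon C2 joins C8, the ring carbon beside the carbonyl, and the methylene end C7 joins C1, the ring carbon that holds the oxygen. C8-C2 forms and C1-C7 forms, so two new bonds tie the partners to each other. Walk around from C2: C8, C4, C5, C1, C7, and back to C2, so a new ring of six carbons closes. In the drawn product C4-C5 is the one double bond left in that ring. The carbonyl carbon and the ring oxygen stay in place as drawn and now span C8 and C1 as a two-atom lactone bridge. C2 is now a quaternary carbon holding methyl, the aryl ring, C7 and C8. C8 holds a hydrogen, the carbonyl carbon, C2 and C4, and C1 holds a hydrogen, the ring oxygen, C5 and C7. The product as drawn has three stereocentres, at C2, C8 and C1, and C7 ends up as a ring methylene between C1 and C2.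

Each number in a solvent rests on single points at the gas-phase geometries, in electronic energy at B3LYP-D3(BJ)/def2-SVP, and is set against the gas phase; the barrier is counted from the complex of the two partners; up to 0.5 kcal/mol counts as about the same.

The calculation finds a barrier of 24.2 kcal/mol in the gas phase for this step.

In the conductor-like model acetonitrile lowers the barrier by 2.1 kcal/mol and toluene lowers it by 1.1 kcal/mol.

In SMD acetonitrile lowers the barrier by 2.6 kcal/mol and toluene lowers it by 1.7 kcal/mol.

The two continuum models part most for toluene: SMD gives a barrier 0.6 kcal/mol lower than the conductor-like model.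

By charge is meant the IAO charge.

The labelled atoms are the pyrone ring carbons C1, C5, C4 and C8 and the alkene carbons C2 and C7; at them C8-C2 and C1-C7 form, C4-C5 rises to a double bond, and C8-C4, C5-C1 and C2-C7 each drop to a single bond.

At the transition state the labelled atoms bear about as much charge, signs aside, as at the reactant end of the path.

Of every 100 steps computed alike whose labelled atoms bear about as much charge, signs aside, at the transition state, acetonitrile in the conductor-like model lowers the barrier in 47, leaves it about the same in 35 and raises it in 18: this step is one of the 47 with the lower barrier; in SMD acetonitrile lowers this step's barrier.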